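Take the step `COC(=O)C[N+:1](=[CH2:6])[O-:9].C=CC[CH:2]=[CH2:3]>>C=CC[C@H:2]1[CH2:6][N:1](CC(=O)OC)[O:9][CH2:3]1` and ask which bonds have to be made and broken. Two bonds form: C6-C2 joins the methylene carbon on N1 to the alkene carbon that carries the allyl group, and O9-C3 joins the oxygen on N1 to the terminal carbon of that same alkene. Can you see what closes? C2, C3, O9, N1 and C6 make a ring of five atoms in the product. Two drawn double bonds give way as well: C6-N1 drops to a single bond, and C2-C3 drops to a single bond. The formal charges on N1 and O9 are gone from the product. The other alkene of the allyl group stays as drawn, and so does the ester group. The step drawn here, read from left to right, is a 1,3-dipolar cycloaddition of a nitrone to an alkene. The transition state on this path is the exo one, and its reacting atoms form a ring of five atoms.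

Now the question for this hour. How high is the barrier of this step? And when somebody quotes "the barrier", from where is it counted, and with which method? Let us agree on one convention: here the level is ωB97M-V/def2-TZVP//B3LYP-D3(BJ)/def2-SVP in the gas phase, energies are told in electronic energy and a barrier is measured from the separated molecules, save where something else is named.

How high, then, is the saddle point? The calculation finds a barrier of 13.1 kcal/mol in electronic energy above the separated molecules at ωB97M-V/def2-TZVP//B3LYP-D3(BJ)/def2-SVP in the gas phase. But you have a second starting point, the complex that the two partners form. Start there and you get a barrier of 15.3 kcal/mol in electronic energy above the complex of the two partners at ωB97M-V/def2-TZVP//B3LYP-D3(BJ)/def2-SVP in the gas phase. How far apart do those two zeros lie at the level of the geometry itself? Counted from the complex of the two partners the barrier in electronic energy at B3LYP-D3(BJ)/def2-SVP in the gas phase is 4.7 kcal/mol higher than counted from the separated molecules. The depth of the complex is no sharp number here: in a double-zeta basis close partners borrow each other's basis functions, and that lowers both the complex and the transition state by a few kcal/mol against the separated molecules.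

Now keep the structures and turn to the method. What does each method give on those same geometries? With the saddle point and the minima on both sides kept as optimised at B3LYP-D3(BJ)/def2-SVP, the barrier in electronic energy above the separated molecules in the gas phase comes to 7.0 kcal/mol at B3LYP-D3(BJ)/def2-SVP, 9.0 kcal/mol at M06-2X/6-31G(d), 6.3 kcal/mol at PBE0-D3(BJ)/def2-SVP, 14.4 kcal/mol at ωB97X-D/def2-TZVP and 13.1 kcal/mol at ωB97M-V/def2-TZVP. Step through the shifts one at a time. Going from B3LYP-D3(BJ)/def2-SVP to M06-2X/6-31G(d)//B3LYP-D3(BJ)/def2-SVP, in electronic energy in the gas phase, raises the barrier, counted from the separated molecules, by 2.0 kcal/mol. Next, going from B3LYP-D3(BJ)/def2-SVP to PBE0-D3(BJ)/def2-SVP//B3LYP-D3(BJ)/def2-SVP, in electronic energy in the gas phase, moves the barrier, counted from the separated molecules, by 0.7 kcal/mol: the two values count as about the same. And going from B3LYP-D3(BJ)/def2-SVP to ωB97X-D/def2-TZVP//B3LYP-D3(BJ)/def2-SVP, in electronic energy in the gas phase, raises the barrier, counted from the separated molecules, by 7.4 kcal/mol.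

One thing remains: the medium. What happens to the barrier once a continuum surrounds the molecules? At B3LYP-D3(BJ)/def2-SVP, in electronic energy, a conductor-like polarizable continuum model of toluene in place of the gas phase raises the barrier, counted from the separated molecules, by 1.5 kcal/mol. Alongside it, at B3LYP-D3(BJ)/def2-SVP, in electronic energy, the SMD (solvation model based on density) continuum model of toluene in place of the gas phase raises the barrier, counted from the separated molecules, by 1.7 kcal/mol. Then, at B3LYP-D3(BJ)/def2-SVP, in electronic energy, a conductor-like polarizable continuum model of acetonitrile in place of the gas phase raises the barrier, counted from the separated molecules, by 3.0 kcal/mol. Alongside it, at B3LYP-D3(BJ)/def2-SVP, in electronic energy, the SMD (solvation model based on density) continuum model of acetonitrile in place of the gas phase raises the barrier, counted from the separated molecules, by 2.6 kcal/mol.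

Where does the step lead? You find a reaction energy that comes to -29.2 kcal/mol in electronic energy between the minima at the two ends of the path at B3LYP-D3(BJ)/def2-SVP in the gas phase. You also find a reaction energy that comes to -34.1 kcal/mol in electronic energy between the minima at the two ends of the path at ωB97M-V/def2-TZVP//B3LYP-D3(BJ)/def2-SVP in the gas phase.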